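`C[C@H:7]1[C:9](=O)[O:3][CH2:4][CH:6]=[C:2]1F>>C/[CH:7]=[C:2](\F)[CH:6]=[CH2:4].O=[C:9]=[O:3]`

`C[C@@H:7]1[C:9](=O)[O:3][CH2:4][CH:6]=[C:2]1c1ccccc1>>C/[CH:7]=[C:2](\c1ccccc1)[CH:6]=[CH2:4].O=[C:9]=[O:3]`

The pair shown is made of two reactions of a single class: from left to right as drawn, a retro-hetero-Diels-Alder loss of carbon dioxide from a 3,6-dihydro-2-pyranone to a diene each time.

The fluoro member and the phenyl member share one skeleton: the left-hand side of each is a single molecule, a six-membered ring running through C7, C9, O3, C4, C6 and C2 and closing back to C7. C9 carries the carbonyl oxygen, C7 carries a methyl group, and a double bond joins C6 and C2. The right-hand side of each is two molecules: an open-chain diene with the carbon chain C7, C2, C6, C4, and carbon dioxide, which holds C9 and O3. Two bonds break, C7-C9 and C4-O3, and the ring is gone. C7-C2, C6-C4 and O3-C9 are single bonds on the left-hand side and double bonds on the right-hand side, while C2-C6 is double on the left-hand side and single on the right-hand side.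

The one group that differs stands on C2: a fluorine atom in the fluoro member, a phenyl ring in the phenyl member. On the left-hand side, C2 is a ring carbon whose bonds C7-C2 and C2-C6 both change, and the group sits next to C7, one end of the breaking C7-C9. On the right-hand side, the group sits on an inner carbon of the diene, at the junction of the double bond C7-C2 and the single bond C2-C6.

Both reaction energies are defined alike: the difference between the separate, relaxed molecules of the two sides, with the left-hand side subtracted; which member has the lower, that is the more negative, reaction energy is said only for differences above 1.0 kcal/mol; only the level changes; the reaction energies stay electronic and in the gas phase; reactants and products keep the structures optimised at B3LYP-D3(BJ)/def2-SVP, at whichever level their energy is computed.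

At B3LYP-D3(BJ)/def2-SVP the fluoro member shows a reaction energy of -1.5 kcal/mol, the phenyl member one of 2.0 kcal/mol; the two differ by 3.5 kcal/mol, with the fluoro member the lower.

For the reaction energy at ωB97M-V/def2-TZVP the calculation returns -1.4 kcal/mol for the fluoro member and 1.0 kcal/mol for the phenyl member; the two differ by 2.4 kcal/mol, with the fluoro member the lower.

Subtracting the fluoro member's reaction energy from the phenyl member's gives the energy of a formal exchange: the phenyl member's reaction forwards, the fluoro member's backwards.

From B3LYP-D3(BJ)/def2-SVP to ωB97M-V/def2-TZVP, +0.1 kcal/mol is the shift of the fluoro member's reaction energy and -1.0 kcal/mol that of the phenyl member's; with its sign, the difference is +3.5 kcal/mol before and +2.4 kcal/mol after the change, 1.1 kcal/mol apart.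

Within the class (387 counted pairs from 306 reactions), the median sizes are 1.3 kcal/mol for the shift of a reaction energy and 0.4 kcal/mol for the change of a difference; in eight pairs out of ten the change stays at 1.2 kcal/mol or less; of 285 pairs with a lower member at B3LYP-D3(BJ)/def2-SVP, that member is still the lower at ωB97M-V/def2-TZVP in 254, the other one in none, and the call is too close in 31; that count includes this pair.

On a further pair from this class, no correction is applied: the difference at B3LYP-D3(BJ)/def2-SVP is taken over at ωB97M-V/def2-TZVP, and eight times out of ten that misses by 1.2 kcal/mol or less; of the 285 ranked pairs the ranking survives in 254; for a single reaction energy the median shift is 1.3 kcal/mol, two times the difference's 0.4 kcal/mol or more; what is measured is the change of level, not the error of either level.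

This pair's own difference changes by 1.1 kcal/mol between the two settings, within the rule's 1.2 kcal/mol; at B3LYP-D3(BJ)/def2-SVP as at ωB97M-V/def2-TZVP, the lower reaction energy belongs to the fluoro member.

How often such an estimate holds was counted on some computed cases of the class; for further cases it may hold less often.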